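Let us begin with what the forecaster had in front of it: the structures, the bonds that change, the level, the medium and what was asked, while every number of the calculation stayed hidden from it. We put the same thing on the board: `CCOC(=O)[C@@H]1[C@H](C)[C@H:3]2[N:2]=[N:8][C@@H:9]1[CH:4]=[N:7]2>>CCOC(=O)[C@@H]1[C@H](C)[CH:3]=[N:7][CH:4]=[CH:9]1.[N:8]#[N:2]`. As drawn, from left to right, this step is a retro-Diels-Alder loss of dinitrogen from the bridged adduct of an azine and an alkene or allene.

Let us stay with the drawing for a moment. It holds a six-membered ring with one ring nitrogen, and the two saturated neighbours in that ring bear a methyl group and an ester group. A two-nitrogen bridge spans the ring, with N2 sitting on C3 and N8 on C9, and a double bond joins the two nitrogens. The carbon with the methyl group is joined to C3, and the carbon with the ester group is joined to C9. Inside the ring a double bond joins C4 and N7, N7 is bonded to C3, and C4 is bonded to C9. As drawn, C9-N8 and N2-C3 break, and N8-N2 rises to a triple bond. C3-N7 rises to a double bond, C9-C4 rises to a double bond, and N7-C4 drops to a single bond.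

The forecaster reasoned that the departing dinitrogen is so stable that the step should be strongly exothermic. The forecaster concluded that the transition state should therefore come early. It expected both breaking bonds to be stretched only in part at that point. It also expected a mild asynchrony, with C9-N8 somewhat less stretched than N2-C3. The forecaster reasoned that so stable a departing fragment should also ease the climb to the barrier. The forecaster thought that relief at the pyramidalized bridgeheads and the bent azo bridge should add to the driving force.

Now to the saddle point itself. The calculation locates a structure with a single imaginary frequency of 499i cm-1. Along that mode, C9-N8 makes up 54% of the stretching of the two breaking bonds in the imaginary mode, and N2-C3 makes up 46% of the stretching of the two breaking bonds in the imaginary mode.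

We take the breaking bonds one at a time. The reactant has C9-N8 measuring 1.51 Å at the reactant end of the path, and the optimised saddle point has C9-N8 measuring 1.89 Å at the transition state. The forecast of 2.05 Å for C9-N8 is 0.16 Å longer than the calculated value. For the other bridge bond we write down N2-C3 measuring 1.50 Å at the reactant end of the path, and then N2-C3 measuring 1.79 Å at the transition state. The forecast of 2.15 Å for N2-C3 is 0.36 Å longer than the calculated value. The guess that C9-N8 would be less stretched than N2-C3 does not hold: C9-N8 is the more stretched of the two.

For the electrons we turn to bond orders: the bond orders are of Wiberg's kind, in the IAO basis and the charges are IAO charges, at B3LYP-D3(BJ)/def2-SVP. On the board go C9-N8 with a bond order of 0.54 at the transition state and N2-C3 with a bond order of 0.59. Between the departing nitrogens we find N8-N2 with a bond order of 2.35. Around the ring we note C9-C4 with a bond order of 1.27, C3-N7 with a bond order of 1.27 and N7-C4 with a bond order of 1.57.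

How far have the breaking bonds come? C9-N8 has made 43% of its change in bond order, and N2-C3 has made 37% of its change in bond order. The two breaking bonds have made 40% of their change in bond order on average, with a synchronicity of 0.93 at the transition state. Along the path the bonds change in one stage. As for the position on the path, the blind forecast that the transition state would be early holds: this is an early transition state.

That leaves the energies, and we fix the convention for them now: unless the sentence names something else, read every energy as electronic energy at PBE0-D3(BJ)/def2-TZVP on geometries from B3LYP-D3(BJ)/def2-SVP in the gas phase and every barrier as measured from the reactant at its lowest located minimum. For the step as a whole we write down a -24.7 kcal/mol reaction energy in electronic energy between the separate, relaxed molecules of the two sides at PBE0-D3(BJ)/def2-TZVP//B3LYP-D3(BJ)/def2-SVP in the gas phase. How high is the pass on the way there? On the geometries optimised at B3LYP-D3(BJ)/def2-SVP, the saddle point's and those of the minima on both sides, the barrier in electronic energy above the reactant at its lowest located minimum in the gas phase comes to 9.9 kcal/mol at B3LYP-D3(BJ)/def2-SVP, 9.7 kcal/mol at B3LYP-D3(BJ)/6-31G(d), 12.8 kcal/mol at M06-2X/6-311+G(d,p), 12.5 kcal/mol at M06-2X/def2-TZVP and 12.8 kcal/mol at PBE0-D3(BJ)/def2-TZVP. The blind forecast of 20.0 kcal/mol for the barrier in electronic energy above the reactant at its lowest located minimum at PBE0-D3(BJ)/def2-TZVP//B3LYP-D3(BJ)/def2-SVP in the gas phase lies 7.2 kcal/mol over the calculated value. With the geometries unchanged, a better level, ωB97M-V/def2-TZVP, gives this step a reaction energy of -32.1 kcal/mol.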